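Trust nothing that cannot be read off the drawing. At the reactant end of the path stand two separate molecules, and the step as drawn joins them: `Fc1c(F)c(F)c([N:4]=[N+:5]=[N-:6])c(F)c1F.C[C:8]#[C:2]c1ccoc1>>C[c:8]1[n:6][n:5][n:4](-c2c(F)c(F)c(F)c(F)c2F)[c:2]1-c1ccoc1`. As drawn, from left to right, this step is a 1,3-dipolar cycloaddition of an azide to an alkyne.

Go through the left side atom by atom. In the azide, N4 is bonded to a carbon of a benzene ring that carries five fluorine atoms. N5 sits in the middle of the chain with a formal positive charge, and N6 stands at the open end with a formal negative charge. In the alkyne, C2 and C8 are joined by a triple bond. C2 carries a furan ring through one of its carbons, and C8 carries a methyl group.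

Now the right side, with the same care. The product holds one new five-membered ring, made of three nitrogen atoms in a row and two carbon atoms. Two bonds form, N4-C2 and N6-C8. N4 keeps the fluorinated ring, C2 keeps the furan ring, and C8 keeps the methyl group. That much the drawing says. Distances and heights along the way have to come from the calculation.

Before any figure is accepted, its terms must be plain. Unless something else is named, an energy here is an electronic energy at B3LYP-D3(BJ)/def2-SVP in the gas phase and a barrier is counted from the complex of the two partners. Bond orders are Wiberg bond orders in the IAO basis.

Take N4 and C2, then N6 and C8: how far apart do they stand at a point near the start of the stretch, and at what energy? At 1% of the stretch of the path in which the bonds change, the electronic energy at B3LYP-D3(BJ)/def2-SVP in the gas phase is 18.9 kcal/mol above the complex of the two partners, with N4-C2 at 2.54 Å (bond order 0.06), N6-C8 at 2.45 Å (0.08).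

The next demand concerns the saddle point itself. Where does the transition state lie? The transition state comes at 26% of the stretch of the path in which the bonds change. How high is it? The calculation gives a 25.1 kcal/mol barrier at B3LYP-D3(BJ)/def2-SVP in the gas phase, in electronic energy, above the complex of the two partners. Beside it stands a 28.3 kcal/mol barrier at ωB97M-V/def2-TZVP//B3LYP-D3(BJ)/def2-SVP in the gas phase, in electronic energy, above the complex of the two partners. And how far have the two forming bonds come at that point? Early or late is judged here by the bond orders: on average the two forming bonds have come 21% of their way at the transition state (early under 40%, late over 60%), which makes it early; the place on the way, in per cent of the stretch, is a second measure.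

Keep the same two bonds in view. What have N4-C2 and N6-C8 reached at the next point on the path? At 51% of the stretch of the path in which the bonds change, the electronic energy at B3LYP-D3(BJ)/def2-SVP in the gas phase is 14.3 kcal/mol above the complex of the two partners, with N4-C2 at 2.08 Å (bond order 0.47), N6-C8 at 1.72 Å (0.77).

From the point at 51% of that stretch the energy has 69.2 kcal/mol yet to fall to the minimum at the product end of the path. The step as a whole carries a -54.9 kcal/mol reaction energy at B3LYP-D3(BJ)/def2-SVP in the gas phase, in electronic energy, between the minima at the two ends of the path.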